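`O=[S:6]1(=O)[CH2:3][CH:2]=[CH:4][C@H:7]1F>>O=[S:6]=O.F/[CH:7]=[CH:4]\[CH:2]=[CH2:3]`

`O=[S:6]1(=O)[CH2:3][CH:2]=[CH:4][C@@H:7]1c1ccc(Cl)cc1>>O=[S:6]=O.Clc1ccc(/[CH:7]=[CH:4]\[CH:2]=[CH2:3])cc1`

One class holds both reactions shown: taken from left to right as drawn, either one is a cheletropic loss of sulfur dioxide from a 3-sulfolene to a diene.

A single group separates the two structures: the fluoro member carries a fluorine atom on C7, and the 4-chlorophenyl member carries a 4-chlorophenyl ring there. On the left-hand side of each reaction stands one molecule, a five-membered ring of S6, C3, C2, C4 and C7, with two oxygen atoms on S6 and a double bond between C2 and C4. On the right-hand side stand two molecules: sulfur dioxide, which holds S6 and its two oxygen atoms, and an open-chain diene of C7, C4, C2 and C3. In both members, two bonds break, C3-S6 and C7-S6. C3-C2 rises to a double bond, C4-C7 rises to a double bond, and C2-C4 drops to a single bond. The changed group sits directly on C7, an atom whose bonds change, on both sides: in the ring, C7 bears it alongside S6 and C4; in the diene, it stands on the terminal carbon C7. The chlorine of the 4-chlorophenyl member is on the ring position opposite the carbon bonded to C7.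

Either member's reaction energy is a difference between the separate, relaxed molecules of the two sides: right-hand side less left-hand side; a difference of 1.0 kcal/mol or less is too close to call; above that, the lower reaction energy is the more negative or less positive one; the structures of reactants and products were optimised once, at B3LYP-D3(BJ)/def2-SVP, and both levels use them; only the level changes; the reaction energies stay electronic and in the gas phase.

The fluoro member's reaction energy at B3LYP/def2-SVP amounts to -7.3 kcal/mol, the 4-chlorophenyl member's to -2.3 kcal/mol; the fluoro member's reaction energy is the lower of the two, by 5.0 kcal/mol.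

For the reaction energy at B3LYP-D3(BJ)/def2-SVP the calculation returns -0.7 kcal/mol for the fluoro member and 6.4 kcal/mol for the 4-chlorophenyl member, so that the fluoro member lies 7.1 kcal/mol lower.

The difference, the 4-chlorophenyl member's reaction energy less the fluoro member's, is itself a reaction energy: that of a formal exchange, the 4-chlorophenyl member's reaction run forwards and the fluoro member's run backwards.

From B3LYP/def2-SVP to B3LYP-D3(BJ)/def2-SVP, +6.6 kcal/mol is the shift of the fluoro member's reaction energy and +8.7 kcal/mol that of the 4-chlorophenyl member's; the difference reads +5.0 kcal/mol at B3LYP/def2-SVP and +7.1 kcal/mol at B3LYP-D3(BJ)/def2-SVP and so changes by 2.1 kcal/mol.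

From 293 reactions of this class 397 pairs were formed and counted: by size, reaction energies shift by 7.8 kcal/mol in the median and differences change by 0.3 kcal/mol; eight in ten differences change by no more than 0.9 kcal/mol; ranking is possible at B3LYP/def2-SVP for 300 pairs: at B3LYP-D3(BJ)/def2-SVP the ranking comes out the same in 284, opposite in none, too close to call in 16; that count includes this pair.

If a further pair from the class is to be judged, take the difference as it stands at B3LYP/def2-SVP and use that value at B3LYP-D3(BJ)/def2-SVP: eight pairs out of ten stay within 0.9 kcal/mol; the lower member stays the lower in 284 of 300 pairs that can be ranked; the 0.3 kcal/mol of a difference compares with 7.8 kcal/mol for a reaction energy on its own: at least double; the counts compare one setting with the other and give no verdict on either level.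

Held against that rule, this pair's difference changes by 2.1 kcal/mol, outside the rule's 0.9 kcal/mol; and the fluoro member keeps the lower reaction energy from B3LYP/def2-SVP to B3LYP-D3(BJ)/def2-SVP.

How often such an estimate holds was counted on some computed cases of the class; for further cases it may hold less often.

On the same geometries the more reliable ωB97M-V/def2-TZVP gives reaction energies of +10.8 kcal/mol for the fluoro member and +15.9 kcal/mol for the 4-chlorophenyl member. In electronic energy the step for the fluoro member is therefore uphill, not downhill.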